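`C1CC([C:10](C2CCC2)([C:1](=[O:7])[O-:5])[N+:8](=[O:4])[O-:3])C1`

C10 carries four groups: two cyclobutyl rings, the nitro group through N8 and the carboxylate group through C1. The oxygens O5 and O7 sit on C1, and O3 and O4 sit on N8. The reaction as drawn is `C1CC([C:10](C2CCC2)([C:1](=[O:7])[O-:5])[N+:8](=[O:4])[O-:3])C1>>[O:7]=[C:1]=[O:5].C1CC([C:10](C2CCC2)=[N+:8]([O-:4])[O-:3])C1`. The step drawn here, read from left to right, is a loss of carbon dioxide from a nitroacetate anion. One bond breaks, C1-C10. In the drawn products C10-N8 rises to a double bond, N8-O4 drops to a single bond, O5-C1 rises to a double bond, and C1 leaves as carbon dioxide.

What should this cost? From the structures one would expect the electron pair of C1-C10 to stay on C10. The forecaster reasoned that the nitro group should take up that pair at once and pass the charge to O3 and O4. It expected this strong acceptor to make the departure easy. The forecaster also thought that stretching C1-C10 should relieve compression at C10. Against this, the forecaster argued that the continuum should hold the compact carboxylate charge strongly and the spread-out product charge less well. That penalty was expected to raise both the barrier and the product energy. The forecaster concluded that the barrier should be moderate, one that could be crossed near room temperature. It expected the reaction to be downhill in electronic energy, though not hugely so, with the formation of carbon dioxide favourable and the anion less solvated.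

How high is the saddle point? Unless something else is named, an energy here is an electronic energy at ωB97M-V/def2-TZVP on geometries from B3LYP-D3(BJ)/ma-def2-SVP (with p functions on hydrogen) in a conductor-like polarizable continuum model of water and a barrier is counted from the reactant at its lowest located minimum; the geometries were optimised in that medium too. For this loss of carbon dioxide the calculation finds a barrier of 21.3 kcal/mol at ωB97M-V/def2-TZVP//B3LYP-D3(BJ)/ma-def2-SVP (with p functions on hydrogen) in a conductor-like polarizable continuum model of water, in electronic energy, above the reactant at its lowest located minimum. The blind forecast of 20.0 kcal/mol for the barrier in electronic energy above the reactant at its lowest located minimum at ωB97M-V/def2-TZVP//B3LYP-D3(BJ)/ma-def2-SVP (with p functions on hydrogen) in a conductor-like polarizable continuum model of water came out 1.3 kcal/mol too low, which counts as a hit.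

Does the number depend on the starting point of the count? The path has a starting minimum of its own, and the climb from it comes out as a barrier of 18.5 kcal/mol at ωB97M-V/def2-TZVP//B3LYP-D3(BJ)/ma-def2-SVP (with p functions on hydrogen) in a conductor-like polarizable continuum model of water, in electronic energy, above the minimum at the reactant end of the path.

What does the level of theory do to the barrier? Keeping the structures of the saddle point and of the minima on both sides as B3LYP-D3(BJ)/ma-def2-SVP (with p functions on hydrogen) gave them, the barrier in electronic energy above the reactant at its lowest located minimum in a conductor-like polarizable continuum model of water is 15.9 kcal/mol at B3LYP-D3(BJ)/ma-def2-SVP (with p functions on hydrogen), 14.0 kcal/mol at B3LYP-D3(BJ)/def2-TZVP, 17.4 kcal/mol at PBE0-D3(BJ)/def2-TZVP and 21.3 kcal/mol at ωB97M-V/def2-TZVP.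

And the medium? Three continuum models answer this. Going from the gas phase to a conductor-like polarizable continuum model of water at B3LYP-D3(BJ)/ma-def2-SVP (with p functions on hydrogen), both on the geometries optimised in a conductor-like polarizable continuum model of water, in electronic energy, raises the barrier, counted from the reactant at its lowest located minimum, by 4.9 kcal/mol. With the second model, going from the gas phase to a conductor-like polarizable continuum model of acetonitrile at B3LYP-D3(BJ)/ma-def2-SVP (with p functions on hydrogen), both on the geometries optimised in a conductor-like polarizable continuum model of water, in electronic energy, raises the barrier, counted from the reactant at its lowest located minimum, by 4.8 kcal/mol. With the third, going from the gas phase to a conductor-like polarizable continuum model of dichloromethane at B3LYP-D3(BJ)/ma-def2-SVP (with p functions on hydrogen), both on the geometries optimised in a conductor-like polarizable continuum model of water, in electronic energy, raises the barrier, counted from the reactant at its lowest located minimum, by 4.4 kcal/mol.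

Where does the step lead? The path ends with an 11.0 kcal/mol reaction energy at ωB97M-V/def2-TZVP//B3LYP-D3(BJ)/ma-def2-SVP (with p functions on hydrogen) in a conductor-like polarizable continuum model of water, in electronic energy, between the minima at the two ends of the path. The geometry's own level gives an 8.0 kcal/mol reaction energy at B3LYP-D3(BJ)/ma-def2-SVP (with p functions on hydrogen) in a conductor-like polarizable continuum model of water, in electronic energy, between the minima at the two ends of the path. The separated products come with a 16.6 kcal/mol reaction energy at ωB97M-V/def2-TZVP//B3LYP-D3(BJ)/ma-def2-SVP (with p functions on hydrogen) in a conductor-like polarizable continuum model of water, in electronic energy, between the separate, relaxed molecules of the two sides. For the energy of the step as a whole, the blind forecast of -8.0 kcal/mol for the reaction energy in electronic energy between the separate, relaxed molecules of the two sides at ωB97M-V/def2-TZVP//B3LYP-D3(BJ)/ma-def2-SVP (with p functions on hydrogen) in a conductor-like polarizable continuum model of water came out 24.6 kcal/mol too low.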